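I make molecules for a living, so I start from the drawing. One ketene, `CC(C)=[C:5]=[O:4]`, has two methyl groups on the carbon next door to C5, and C5 is double-bonded to O4. The other ketene, `O=[C:7]=[C:3](Cl)Cl`, has two chlorines on C3, and C3 is double-bonded to C7, which also carries its own oxygen. The methyls sit one carbon away from C5, the chlorines sit directly on C3, and O4 is a bare terminal oxygen.

The step drawn here, read from left to right, is a [2+2] cycloaddition of two ketenes to a 4-alkylidene beta-lactone (the diketene type).

The product, `CC(C)=[C:5]1[O:4][C:7](=O)[C:3]1(Cl)Cl`, has a four-membered ring. That ring is made of C5, O4, C7 and C3. The two methyls end up on an outside carbon double-bonded to C5, C7 keeps its carbonyl oxygen, and both chlorines stay on C3. Two bonds form, C3-C5 and C7-O4. Nothing breaks in the drawing: C3-C7 drops to a single bond and C5-O4 drops to a single bond. For following these bonds further on, the charges are IAO charges and the bond orders are of Wiberg's kind, in the IAO basis.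

What would one expect from the structures alone? The forecaster reasoned that the two methyl groups would push electron density toward O4 and make it a good nucleophile. The forecaster thought that the two chlorines and the cumulated oxygen would leave C7 strongly electrophilic. It judged C3 a poor nucleophile and C5 a modest electrophile. The forecaster pictured a single transition state with one bond well on and the other barely begun. It expected the terminal carbon C3 to come onto the central carbon C5, which would build an enolate-like oxygen and an acylium-like carbon that should then collapse to the ring. C3-C5 should lead, and C7-O4 should lag and form in a later, nearly separate phase behind the saddle point. The path should therefore run in two stages through one saddle point. The forecaster expected a central transition state because the leading bond would be largely made at the saddle point while the ring would still be far from closed. The forecaster argued that trading two cumulated double bonds for a four-membered ring would cost reorganization, but that the pull of the chlorines and the push of the methyls would ease that demand.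

Now for the calculation. For the numbers that come next, energies are given in electronic energy at B3LYP-D3(BJ)/def2-SVP in the gas phase, unless something else is named, and a barrier is counted from the complex of the two partners.

The path runs from the complex of the two ketenes toward the ring. On the way up there are two atom pairs to watch, C3 with C5 and C7 with O4. 24% into the stretch of the path in which the bonds change, the electronic energy at B3LYP-D3(BJ)/def2-SVP in the gas phase stands at 28.7 kcal/mol above the complex of the two partners; C3-C5 is 2.19 Å long (bond order 0.23), C7-O4 is 2.11 Å long (0.17).

Where along this stretch does the top sit? The transition state lies at 30% of the stretch of the path in which the bonds change. The climb to that saddle point comes to a barrier of 29.6 kcal/mol in electronic energy above the complex of the two partners at B3LYP-D3(BJ)/def2-SVP in the gas phase. Right beside it stands a barrier of 30.0 kcal/mol in electronic energy above the complex of the two partners at ωB97M-V/def2-TZVP//B3LYP-D3(BJ)/def2-SVP in the gas phase. As for the height of the climb, the blind forecast of 22.0 kcal/mol for the barrier in electronic energy above the complex of the two partners at B3LYP-D3(BJ)/def2-SVP in the gas phase lies 7.6 kcal/mol under the calculated value. The blind forecast that the transition state would be central does not hold: judged by how far the bond changes have come, the transition state is early.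

Past the top of the path, the same two atom pairs are worth a second look. 49% into the stretch of the path in which the bonds change, the electronic energy at B3LYP-D3(BJ)/def2-SVP in the gas phase stands at 22.2 kcal/mol above the complex of the two partners; C3-C5 is 1.90 Å long (bond order 0.62), C7-O4 is 1.83 Å long (0.48). At 49% of that stretch the path is not yet at its end: the energy there lies 56.6 kcal/mol above the minimum at the product end of the path. The calculation finds a reaction energy of -34.4 kcal/mol in electronic energy between the minima at the two ends of the path at B3LYP-D3(BJ)/def2-SVP in the gas phase.

Do the two new bonds change together or one after the other? C3-C5 reaches half of its change at 41% of the stretch of the path in which the bonds change, and C7-O4 reaches half of its change at 51% of that stretch. The blind forecast that C3-C5 would change before C7-O4 along the path has the numbers leaning for it: they put C3-C5 ahead, though not by enough on every measure for a firm call. On the overall shape of the path: the forecast that the path would run in two stages does not hold: the path runs in one stage.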